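`C[Si:9](C)(C)[CH2:3][C:4](C1CC1)=[O:5]`

Three methyl groups sit on Si9, a cyclopropyl ring sits on C4, and the methylene carbon C3 links Si9 to C4 in the reactant: `C[Si:9](C)(C)[CH2:3][C:4](C1CC1)=[O:5]>>C[Si:9](C)(C)[O:5][C:4](C1CC1)=[CH2:3]`. The step drawn here, read from left to right, is a 1,3-shift of a silyl group from carbon to oxygen.

What is the molecule on the left? `C[Si:9](C)(C)[CH2:3][C:4](=[O:5])C1CC1` is a ketone. Its carbonyl carbon C4 is joined to O5 by a double bond, and its two further bonds go to the cyclopropyl ring and to C3. The trimethylsilyl group hangs on C3 through Si9, and two hydrogens complete that carbon.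

What is the molecule on the right? `[CH2:3]=[C:4]([O:5][Si:9](C)(C)C)C1CC1` is a silyl enol ether. O5 now bridges C4 and Si9, so the trimethylsilyl group stands on oxygen. C3 has become a terminal methylene end, with C4 as its only carbon neighbour.

Which bonds are new on the product side, and which are gone? Si9-O5 is the new bond, and Si9-C3 is lost: the silicon atom passes from C3 to O5. Between the two remaining atoms of the chain, C3-C4 rises to a double bond. C4-O5 drops to a single bond.

A reaction energy is the difference between the reactant and the product, each at its lowest located minimum; the comparison is of electronic energies in the gas phase; both levels are run on one set of geometries, from B3LYP-D3(BJ)/def2-SVP. This step's reaction energy is -5.8 kcal/mol at B3LYP-D3(BJ)/def2-SVP and -7.8 kcal/mol at B3LYP-D3(BJ)/def2-TZVP: the reaction energy shifts by -2.0 kcal/mol. Within the class, over 203 counted steps, shifts run from -3.3 kcal/mol to -1.8 kcal/mol in eight cases of ten, with a median of -2.5 kcal/mol; among those counted, this step lies inside that span. Given a further step of the class, the reaction energy at B3LYP-D3(BJ)/def2-TZVP is estimated as the one at B3LYP-D3(BJ)/def2-SVP less 2.5 kcal/mol, give or take 0.8 kcal/mol, as far as that span reaches from the median; the margin is on the shift between the two levels alone, not on how accurate either level is. For this step the rule yields -5.8 kcal/mol less 2.5 kcal/mol, that is -8.3 kcal/mol, against -7.8 kcal/mol at B3LYP-D3(BJ)/def2-TZVP, a gap of 0.5 kcal/mol, inside the margin.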